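`[CH2:9]=[CH:4][CH:5]=[CH2:6].C[N:1]=[O:2]>>C[N:1]1[CH2:9][CH:4]=[CH:5][CH2:6][O:2]1`

`CS(=O)(=O)/[CH:6]=[CH:5]/[CH:4]=[CH2:9].C[N:1]=[O:2]>>CS(=O)(=O)[C@@H:6]1[CH:5]=[CH:4][CH2:9][N:1](C)[O:2]1`

The two reactions shown share their class: either one, taken from left to right as drawn, is a hetero-Diels-Alder reaction of a diene with a heterodienophile.

The single change between the two drawings stands on C6: in the hydrogen member that carbon is a methylene end with two hydrogens, and in the methylsulfonyl member one of these hydrogens is replaced by a methylsulfonyl group, joined through its sulfur. Each left-hand side holds two separate molecules. One is a chain of four carbons, C9, C4, C5 and C6, with double bonds C9-C4 and C5-C6. The other has a methyl group on N1 and a double bond N1-O2. Each right-hand side holds one molecule, a ring of six atoms running N1, C9, C4, C5, C6, O2 and back to N1. The ring has two bonds that the left-hand side lacks: C9-N1 forms and C6-O2 forms. C9-C4 drops to a single bond, C5-C6 drops to a single bond, N1-O2 drops to a single bond, and C4-C5 rises to a double bond. The methylsulfonyl group sits on C6 on both sides of its reaction. That places it directly on an atom whose bonds change: on the left C6 is an end of the chain, on the right C6 is the ring carbon bonded to O2.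

A reaction energy is, for both members, the difference between the separate, relaxed molecules of the two sides, left-hand side subtracted from right-hand side; the four reaction energies are electronic energies, computed at B3LYP-D3(BJ)/def2-SVP; lower means further towards the negative; at 1.0 kcal/mol or less apart, two reaction energies are too close to call; in the solvent model no structure is relaxed again: reactants and products stand as optimised in the gas phase.

In the gas phase the hydrogen member shows a reaction energy of -36.1 kcal/mol, the methylsulfonyl member one of -38.4 kcal/mol; the methylsulfonyl member's reaction energy is the lower of the two, by 2.3 kcal/mol.

For the reaction energy in a conductor-like polarizable continuum model of toluene the calculation returns -35.3 kcal/mol for the hydrogen member and -37.7 kcal/mol for the methylsulfonyl member: the methylsulfonyl member is lower in reaction energy by 2.4 kcal/mol.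

On paper, the methylsulfonyl member's reaction forwards and the hydrogen member's backwards add up to an exchange, whose energy is the methylsulfonyl member's reaction energy less the hydrogen member's.

From the gas phase to the conductor-like model of toluene, +0.8 kcal/mol is the shift of the hydrogen member's reaction energy and +0.7 kcal/mol that of the methylsulfonyl member's; that takes the difference from -2.3 kcal/mol to -2.4 kcal/mol: a change of 0.1 kcal/mol.

In this class, where 479 pairs of 470 reactions are counted, 0.3 kcal/mol is the median size of a difference's change, 1.1 kcal/mol that of a reaction energy's shift; in eight pairs out of ten the change is 0.7 kcal/mol or less; a lower member is named in the gas phase in 337 pairs; in the conductor-like model of toluene that member stays lower in 324, gives way in none, and the call is too close in 13; this pair is part of that count.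

Looking ahead to the next pair of this class, carry the difference in the gas phase over unchanged; eight times out of ten the difference in the conductor-like model of toluene lies within 0.7 kcal/mol of that; of the 337 ranked pairs the ranking survives in 324; the 0.3 kcal/mol of a difference compares with 1.1 kcal/mol for a reaction energy on its own: at least double; agreement between the two settings is counted; the accuracy of the continuum model is a separate matter.

This pair's own difference changes by 0.1 kcal/mol between the two settings, within the rule's 0.7 kcal/mol; the ranking is the same both times: the methylsulfonyl member lies lower in the gas phase and in the conductor-like model of toluene.

How often such an estimate holds was counted on some computed cases of the class; for further cases it may hold less often.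

On the same geometries the more reliable ωB97M-V/def2-TZVP gives gas-phase reaction energies of -35.2 kcal/mol for the hydrogen member and -34.2 kcal/mol for the methylsulfonyl member. By those values the two reaction energies are too close to rank. In toluene, by the same solvent shifts as above, they become -34.4 kcal/mol for the hydrogen member and -33.5 kcal/mol for the methylsulfonyl member, so there the two reaction energies are too close to rank.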